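`COC(OC)[C:8](=[CH2:6])[CH2:1][N:7]=[N+:4]=[N-:3]`

Can you walk me through what happens when the azide group in this molecule moves from C1 to C6?

Gladly, and we begin with the bonds. The bond to make is N3-C6 and the bond to break is N7-C1, in the reaction `COC(OC)[C:8](=[CH2:6])[CH2:1][N:7]=[N+:4]=[N-:3]>>COC(OC)[C:8]([CH2:6][N:3]=[N+:4]=[N-:7])=[CH2:1]`. Read the left side along its labels. C8 is the central carbon: it carries a carbon with two methoxy groups, a double bond to the methylene end C6 and a single bond to C1. C1 is bonded to N7, N7 to N4, and N4 to N3, the terminal nitrogen, which bears the formal negative charge, while N4 bears the positive one. Now read the right side. C6 holds the azide group through N3, the formal negative charge stands on N7, and N4 stays in the middle with its positive charge. In the carbon skeleton, C8-C6 drops to a single bond and C1-C8 rises to a double bond. N7-N4 and N4-N3 are drawn double on both sides. So the atoms to keep in view form one chain: N3, N4, N7, C1, C8, C6, with the new bond joining its two ends.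

As drawn, from left to right, this step is a [3,3]-sigmatropic shift of an allylic azide (Winstein rearrangement). The molecules on the two sides of this step are the same, though atoms have changed places: the step is degenerate.

Before we follow the path, two conventions. The level is B3LYP-D3(BJ)/def2-SVP in the gas phase, the energies are given in electronic energy and a barrier is counted from the minimum at the reactant end of the path, unless something else is named. Bond orders are Wiberg bond orders in the IAO basis.

Now look at the atoms N3, C6, N7 and C1 along the path: the point at 3% of the stretch of the path in which the bonds change has an electronic energy at B3LYP-D3(BJ)/def2-SVP in the gas phase of 8.9 kcal/mol above the minimum at the reactant end of the path, with 2.64 Å for N3-C6 (bond order 0.04), 1.54 Å for N7-C1 (0.87).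

How high is the barrier? In the calculation the climb comes out as a 24.3 kcal/mol barrier at B3LYP-D3(BJ)/def2-SVP in the gas phase, in electronic energy, above the minimum at the reactant end of the path. Beside it stands a 26.4 kcal/mol barrier at ωB97M-V/def2-TZVP//B3LYP-D3(BJ)/def2-SVP in the gas phase, in electronic energy, above the minimum at the reactant end of the path.

Where on the path does the transition state lie? The transition state comes at 50% of the stretch of the path in which the bonds change. And how far has the bond order moved at that point? At the transition state the two forming and breaking bonds stand, on average, at 50% of their change in bond order; under 40% counts as early and over 60% as late, so it is central; the per cent of the stretch measures something else, the place on the way. The path has a single stage.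

Then look again at N3, C6, N7 and C1: the point at 97% of the stretch of the path in which the bonds change has an electronic energy at B3LYP-D3(BJ)/def2-SVP in the gas phase of 8.4 kcal/mol above the minimum at the reactant end of the path, with 1.54 Å for N3-C6 (bond order 0.87), 2.62 Å for N7-C1 (0.05). The path goes on beyond the point at 97% of that stretch: the energy there is still 9.4 kcal/mol above the minimum at the product end of the path. The calculation gives a reaction energy of -1.0 kcal/mol at B3LYP-D3(BJ)/def2-SVP in the gas phase, in electronic energy, between the minima at the two ends of the path.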